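Read the groups off the drawing: `C[CH:4]=[N+:5]=[N-:2].C/[CH:1]=[CH:8]/[N+](=O)[O-]>>C[C@H:4]1[N:5]=[N:2][C@H:1](C)[CH:8]1[N+](=O)[O-]`. C4, the diazo carbon, carries a methyl group and stands next to N5, with N2 at the end of the chain. C8 carries the nitro group, and C1, its alkene partner, carries a methyl group. The step drawn here, read from left to right, is a 1,3-dipolar cycloaddition of a diazo compound to an alkene. The new bonds are C4-C8 and N2-C1. C4-N5 drops to a single bond, and so does C8-C1. The product is a ring of five atoms: C4, N5, N2, C1 and C8.

The forecaster reasoned that an alkyl diazo compound and a strongly activated nitroalkene should be a good match. That match should lower the barrier relative to unactivated partners. The methyl on the diazo carbon should help, while the methyl on C1 should work mildly against the addition. The forecaster reasoned that the step should be exothermic because two pi bonds would be traded for two new single bonds. The two methyl groups and the lost conjugation of the nitro group should temper that a little.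

Energies are given in electronic energy at ωB97M-V/def2-TZVP//B3LYP-D3(BJ)/def2-SVP in the gas phase and a barrier is counted from the separated molecules, unless something else is named. The climb to the saddle point comes out as a barrier of 8.4 kcal/mol above the separated molecules, in electronic energy at ωB97M-V/def2-TZVP//B3LYP-D3(BJ)/def2-SVP in the gas phase. The blind forecast of 13.0 kcal/mol for the barrier in electronic energy above the separated molecules at ωB97M-V/def2-TZVP//B3LYP-D3(BJ)/def2-SVP in the gas phase lies 4.6 kcal/mol over the calculated value.

Now the other kinds of energy for that same saddle point. Zero-point energy comes in next, giving a barrier of 10.4 kcal/mol above the separated molecules, in electronic energy with zero-point energy at ωB97M-V/def2-TZVP//B3LYP-D3(BJ)/def2-SVP in the gas phase. The enthalpy of activation is the heat taken up at constant pressure in going from the separated molecules to the saddle point. For that quantity the calculation has a barrier of 9.3 kcal/mol above the separated molecules, in enthalpy at ωB97M-V/def2-TZVP//B3LYP-D3(BJ)/def2-SVP in the gas phase. At B3LYP-D3(BJ)/def2-SVP in the gas phase, enthalpy in place of electronic energy moves the barrier, counted from the separated molecules, by 0.9 kcal/mol: the two values count as about the same. Free energy is the next kind, with a barrier of 23.9 kcal/mol above the separated molecules, in free energy (harmonic, 1 atm) at ωB97M-V/def2-TZVP//B3LYP-D3(BJ)/def2-SVP in the gas phase. On the geometry's own level, at B3LYP-D3(BJ)/def2-SVP in the gas phase, free energy (harmonic, 1 atm) in place of electronic energy raises the barrier, counted from the separated molecules, by 15.5 kcal/mol. The low-mode treatment brings a barrier of 23.9 kcal/mol above the separated molecules, in free energy (low modes after Grimme, 1 atm) at ωB97M-V/def2-TZVP//B3LYP-D3(BJ)/def2-SVP in the gas phase. A change of standard state gives a barrier of 22.0 kcal/mol above the separated molecules, in free energy (harmonic, 1 M) at ωB97M-V/def2-TZVP//B3LYP-D3(BJ)/def2-SVP in the gas phase. With both changes in place, the figure is a barrier of 22.0 kcal/mol above the separated molecules, in free energy (low modes after Grimme, 1 M) at ωB97M-V/def2-TZVP//B3LYP-D3(BJ)/def2-SVP in the gas phase.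

Now keep the geometries and swap the method. The barrier in electronic energy above the separated molecules in the gas phase, always with the saddle point and the minima on both sides as optimised at B3LYP-D3(BJ)/def2-SVP, comes to 4.4 kcal/mol at B3LYP-D3(BJ)/def2-SVP, 11.5 kcal/mol at B3LYP/6-31G(d), 3.4 kcal/mol at B3LYP-D3(BJ)/6-31G(d), 3.4 kcal/mol at PBE0-D3(BJ)/def2-SVP and 8.4 kcal/mol at ωB97M-V/def2-TZVP. Set against the geometry's own level, one method stands out in the list. With B3LYP-D3(BJ)/def2-SVP as the reference, B3LYP/6-31G(d)//B3LYP-D3(BJ)/def2-SVP gives a barrier, counted from the separated molecules, that is 7.1 kcal/mol higher, in electronic energy in the gas phase. One further comparison goes beside it. With B3LYP-D3(BJ)/def2-SVP as the reference, PBE0-D3(BJ)/def2-SVP//B3LYP-D3(BJ)/def2-SVP moves the barrier, counted from the separated molecules, by no more than 1.0 kcal/mol, in electronic energy in the gas phase: the two values count as about the same.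

Where does the step lead? The path has a -34.9 kcal/mol reaction energy between the minima at the two ends of the path, in electronic energy at ωB97M-V/def2-TZVP//B3LYP-D3(BJ)/def2-SVP in the gas phase. The same path shows a -26.1 kcal/mol reaction energy between the minima at the two ends of the path, in electronic energy at B3LYP-D3(BJ)/def2-SVP in the gas phase. The separated molecules give a -41.3 kcal/mol reaction energy between the separate, relaxed molecules of the two sides, in electronic energy at ωB97M-V/def2-TZVP//B3LYP-D3(BJ)/def2-SVP in the gas phase. The blind forecast of -35.0 kcal/mol for the reaction energy in electronic energy between the separate, relaxed molecules of the two sides at ωB97M-V/def2-TZVP//B3LYP-D3(BJ)/def2-SVP in the gas phase lies 6.3 kcal/mol over the calculated value.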